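Start with what hangs on the reacting atoms in `Brc1ccc([C:6]#[N+:4][S-:3])cc1.C[C:5]#[C:1]Br>>C[c:5]1[c:6](-c2ccc(Br)cc2)[n:4][s:3][c:1]1Br`. C6 carries a bromophenyl ring and is tied to N4, and N4 is tied to S3, the end atom of that chain. As drawn, S3 has the formal negative charge and N4 the formal positive charge. On the other partner, C5 carries a methyl group and C1 carries a bromine, with a triple bond between them. The new bonds are C6-C5 and S3-C1. The product is drawn with a five-membered ring that keeps the methyl group, the bromine and the bromophenyl ring.

The step drawn here, read from left to right, is a 1,3-dipolar cycloaddition of a nitrile sulfide to an alkyne.

The forecaster reasoned that the sulfur charge beside a positive nitrogen left this dipole high in energy. The forecaster thought the bromophenyl ring and the methyl group would matter only slightly. Such a dipole should add readily to the alkyne from the separated molecules. The forecaster argued that two pi bonds would be traded for two single bonds. The new ring should pay a further reward through its delocalisation, and the charged dipole would be used up. The forecaster expected the step to give off energy from this trade.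

Now the climb itself. Energies are given in electronic energy at ωB97M-V/def2-TZVP//B3LYP-D3(BJ)/def2-SVP in the gas phase, unless something else is named, and a barrier is counted from the separated molecules. For this saddle point the calculation gives a barrier in electronic energy above the separated molecules at ωB97M-V/def2-TZVP//B3LYP-D3(BJ)/def2-SVP in the gas phase that comes to 14.5 kcal/mol. The blind forecast of 12.0 kcal/mol for the barrier in electronic energy above the separated molecules at ωB97M-V/def2-TZVP//B3LYP-D3(BJ)/def2-SVP in the gas phase was 2.5 kcal/mol too low.

A second starting point is the complex of the two partners at the reactant end of the path. Taken from there, the step faces a barrier in electronic energy above the complex of the two partners at ωB97M-V/def2-TZVP//B3LYP-D3(BJ)/def2-SVP in the gas phase that comes to 20.1 kcal/mol. The gap between the two zeros is a number of its own. Counted from the complex of the two partners the barrier in electronic energy at B3LYP-D3(BJ)/def2-SVP in the gas phase is 7.3 kcal/mol higher than counted from the separated molecules. One caution: in a basis of this size each partner borrows the other's basis functions once the two are close, which lowers the complex and the transition state by a few kcal/mol against the separated molecules (basis-set superposition).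

Next, keep the geometries and change the method. With the saddle point and the minima on both sides kept as optimised at B3LYP-D3(BJ)/def2-SVP, the barrier in electronic energy above the separated molecules in the gas phase comes to 11.0 kcal/mol at B3LYP-D3(BJ)/def2-SVP, 15.5 kcal/mol at M06-2X/6-31G(d), 16.9 kcal/mol at M06-2X/def2-TZVP and 14.5 kcal/mol at ωB97M-V/def2-TZVP. Each change of method can also be read as a shift from the starting figure. Set against B3LYP-D3(BJ)/def2-SVP, M06-2X/6-31G(d)//B3LYP-D3(BJ)/def2-SVP raises the barrier, counted from the separated molecules, by 4.4 kcal/mol, both in electronic energy in the gas phase. In the same way, set against B3LYP-D3(BJ)/def2-SVP, M06-2X/def2-TZVP//B3LYP-D3(BJ)/def2-SVP raises the barrier, counted from the separated molecules, by 5.8 kcal/mol, both in electronic energy in the gas phase.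

Last come the surroundings, with two solvents in two continuum models each. Going from the gas phase to a conductor-like polarizable continuum model of acetonitrile at B3LYP-D3(BJ)/def2-SVP, in electronic energy, raises the barrier, counted from the separated molecules, by 1.7 kcal/mol, and going from the gas phase to the SMD (solvation model based on density) continuum model of acetonitrile at B3LYP-D3(BJ)/def2-SVP, in electronic energy, raises the barrier, counted from the separated molecules, by 2.1 kcal/mol. The other solvent comes next. Going from the gas phase to a conductor-like polarizable continuum model of toluene at B3LYP-D3(BJ)/def2-SVP, in electronic energy, moves the barrier, counted from the separated molecules, by 0.9 kcal/mol, which counts as about the same, and going from the gas phase to the SMD (solvation model based on density) continuum model of toluene at B3LYP-D3(BJ)/def2-SVP, in electronic energy, raises the barrier, counted from the separated molecules, by 2.0 kcal/mol.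

That leaves where the step leads. The path ends with a -82.3 kcal/mol reaction energy in electronic energy between the minima at the two ends of the path at ωB97M-V/def2-TZVP//B3LYP-D3(BJ)/def2-SVP in the gas phase. The geometry method returns a -72.8 kcal/mol reaction energy in electronic energy between the minima at the two ends of the path at B3LYP-D3(BJ)/def2-SVP in the gas phase. The calculation also has a -88.0 kcal/mol reaction energy in electronic energy between the separate, relaxed molecules of the two sides at ωB97M-V/def2-TZVP//B3LYP-D3(BJ)/def2-SVP in the gas phase. The blind forecast of -65.0 kcal/mol for the reaction energy in electronic energy between the separate, relaxed molecules of the two sides at ωB97M-V/def2-TZVP//B3LYP-D3(BJ)/def2-SVP in the gas phase was 23.0 kcal/mol too high.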